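For the step `C[C-:7]([CH:3]=[CH2:4])[N+:2]#[C:5]c1ccco1>>C[C:7]1=[CH:3][CH2:4][C:5](c2ccco2)=[N:2]1`, how far has C5-C4 come at the transition state, and how high is the barrier on the way there?

As drawn, from left to right, this step is a 1,5-electrocyclisation of a C-vinyl nitrile ylide.

Start with the drawn reactant. C7 carries the methyl group, the formal negative charge and a vinyl group, whose inner carbon is C3 and whose methylene end is C4. C7 is also bonded to N2, which bears the formal positive charge and a triple bond to C5, and C5 carries the furan ring. Now the drawn product. C4 is bonded to C5, and the chain of C7, C3, C4, C5 and N2 has closed on itself. The new ring in the product has five members, one of them a nitrogen, and the formal charges of the reactant are gone.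

One bond forms as drawn, C5-C4, and none breaks. C3-C4 drops to a single bond, C7-C3 rises to a double bond, and the carbon-nitrogen triple bond becomes a double bond. The furan ring and the methyl group keep their places on C5 and C7.

How long is the forming bond at the transition state? The optimised saddle point has C5-C4 at 2.40 Å at the transition state, set against C5-C4 at 1.52 Å at the product end of the path.

How far has that bond come? In what comes next, by bond order is meant the Wiberg bond order in the IAO basis, by charge the IAO charge, at B3LYP-D3(BJ)/def2-SVP. The calculation assigns a bond order of 0.32 for C5-C4 at the transition state, and C5-C4 has made 26% of its change in bond order.

And the bonds within the chain? The same structure has a bond order of 1.32 for C7-C3 and a bond order of 1.58 for C3-C4. The link from C7 to the nitrogen is drawn single at both ends of the step. Its computed value is a bond order of 1.40 for C7-N2.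

Which of the two closing atoms changes in charge on the way to this point? C5 carries -0.09 e on C5 at the reactant end of the path and then -0.01 e on C5 at the transition state. Its partner C4 carries -0.30 e on C4 at the reactant end of the path and then -0.31 e on C4 at the transition state.

Where does this point lie on the path? The transition state is early, and the path runs in one stage.

How high is the barrier? As a convention, energies are given in electronic energy at ωB97M-V/def2-TZVP//B3LYP-D3(BJ)/def2-SVP in the gas phase and a barrier is counted from the reactant at its lowest located minimum, unless something else is named. Reaching the transition state costs a barrier that comes to 9.6 kcal/mol in electronic energy above the reactant at its lowest located minimum at ωB97M-V/def2-TZVP//B3LYP-D3(BJ)/def2-SVP in the gas phase.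

Where does the step end? It closes at the product with a -50.3 kcal/mol reaction energy in electronic energy between the reactant and the product, each at its lowest located minimum at ωB97M-V/def2-TZVP//B3LYP-D3(BJ)/def2-SVP in the gas phase.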